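What sits on the reacting atoms of `FC(F)(F)[C:7]1=[CH:2][CH2:1]O[CH2:4]1`? C1 carries H1, C4 carries H4, and both carbons are bonded to the ring oxygen. The trifluoromethyl group stands on C7, which is bonded to C4 and joined to C2 by the drawn double bond. The ring of the reactant has five atoms. The H1-C1 and C4-H4 bonds break, and the H1-H4 bond forms, leaving `FC(F)(F)[c:7]1[cH:2][cH:1]o[cH:4]1`. C1-C2 and C7-C4 rise to double bonds in the furan ring as drawn, while C2-C7 drops to a single bond.

The forecaster reasoned that H1-C1 and C4-H4 must be stretched at once. It thought the new bond between the hydrogens would be only partly formed at the saddle point. The forecaster expected the furan ring to help only modestly. It judged the trifluoromethyl group too remote to matter beyond a margin. The forecaster reasoned that the bond changes alone would cost energy. It expected the furan ring to recover part of that cost, and it expected part to remain.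

How tall is the climb, and from where is it counted? Unless something else is named, an energy here is an electronic energy at ωB97M-V/def2-TZVP on geometries from B3LYP-D3(BJ)/def2-SVP in the gas phase, and a barrier is counted from the reactant at its lowest located minimum. The calculation finds a barrier of 54.7 kcal/mol in electronic energy above the reactant at its lowest located minimum at ωB97M-V/def2-TZVP//B3LYP-D3(BJ)/def2-SVP in the gas phase. The blind forecast of 55.0 kcal/mol for the barrier in electronic energy above the reactant at its lowest located minimum at ωB97M-V/def2-TZVP//B3LYP-D3(BJ)/def2-SVP in the gas phase came out 0.3 kcal/mol too high, which counts as a hit. What separates the two sides? The balance between them is a reaction energy in electronic energy between the separate, relaxed molecules of the two sides at ωB97M-V/def2-TZVP//B3LYP-D3(BJ)/def2-SVP in the gas phase that comes to 14.1 kcal/mol. The blind forecast of 13.0 kcal/mol for the reaction energy in electronic energy between the separate, relaxed molecules of the two sides at ωB97M-V/def2-TZVP//B3LYP-D3(BJ)/def2-SVP in the gas phase came out 1.1 kcal/mol too low, which counts as a hit.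

Is a bare electronic energy the right quantity to quote? Adding zero-point energy gives a barrier of 50.2 kcal/mol in electronic energy with zero-point energy above the reactant at its lowest located minimum at ωB97M-V/def2-TZVP//B3LYP-D3(BJ)/def2-SVP in the gas phase. Enthalpy gives a barrier of 49.7 kcal/mol in enthalpy above the reactant at its lowest located minimum at ωB97M-V/def2-TZVP//B3LYP-D3(BJ)/def2-SVP in the gas phase. The free energy of activation is the free energy of the saddle point minus that of the reactant. The harmonic treatment yields a barrier of 50.5 kcal/mol in free energy (harmonic, 1 atm) above the reactant at its lowest located minimum at ωB97M-V/def2-TZVP//B3LYP-D3(BJ)/def2-SVP in the gas phase. What does the standard state do? Changing it gives a barrier of 50.5 kcal/mol in free energy (harmonic, 1 M) above the reactant at its lowest located minimum at ωB97M-V/def2-TZVP//B3LYP-D3(BJ)/def2-SVP in the gas phase. And the low modes? Their treatment gives a barrier of 50.6 kcal/mol in free energy (low modes after Grimme, 1 atm) above the reactant at its lowest located minimum at ωB97M-V/def2-TZVP//B3LYP-D3(BJ)/def2-SVP in the gas phase, and with the other standard state the calculation has a barrier of 50.6 kcal/mol in free energy (low modes after Grimme, 1 M) above the reactant at its lowest located minimum at ωB97M-V/def2-TZVP//B3LYP-D3(BJ)/def2-SVP in the gas phase.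

How much hangs on the method? Keeping the structures of the saddle point and of the minima on both sides as B3LYP-D3(BJ)/def2-SVP gave them, the barrier in electronic energy above the reactant at its lowest located minimum in the gas phase is 51.8 kcal/mol at B3LYP-D3(BJ)/def2-SVP, 56.9 kcal/mol at M06-2X/6-31G(d), 56.1 kcal/mol at ωB97X-D/def2-TZVP and 54.7 kcal/mol at ωB97M-V/def2-TZVP. Set against B3LYP-D3(BJ)/def2-SVP, M06-2X/6-31G(d)//B3LYP-D3(BJ)/def2-SVP raises the barrier, counted from the reactant at its lowest located minimum, by 5.2 kcal/mol, both in electronic energy in the gas phase. Set against B3LYP-D3(BJ)/def2-SVP, ωB97X-D/def2-TZVP//B3LYP-D3(BJ)/def2-SVP raises the barrier, counted from the reactant at its lowest located minimum, by 4.3 kcal/mol, both in electronic energy in the gas phase.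

Last comes the surrounding medium. Going from the gas phase to a conductor-like polarizable continuum model of acetonitrile at B3LYP-D3(BJ)/def2-SVP, in electronic energy, moves the barrier, counted from the reactant at its lowest located minimum, by 0.3 kcal/mol, which counts as about the same, and going from the gas phase to the SMD (solvation model based on density) continuum model of acetonitrile at B3LYP-D3(BJ)/def2-SVP, in electronic energy, moves the barrier, counted from the reactant at its lowest located minimum, by 0.4 kcal/mol, which counts as about the same. For the second solvent, going from the gas phase to a conductor-like polarizable continuum model of toluene at B3LYP-D3(BJ)/def2-SVP, in electronic energy, moves the barrier, counted from the reactant at its lowest located minimum, by 0.2 kcal/mol, which counts as about the same, and going from the gas phase to the SMD (solvation model based on density) continuum model of toluene at B3LYP-D3(BJ)/def2-SVP, in electronic energy, moves the barrier, counted from the reactant at its lowest located minimum, by 0.4 kcal/mol, which counts as about the same.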